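A: Start with the reactant, `C=[C:2](N)[N:8](C(O)=[C:3]=[OH+])[CH2-:9]`. N8 carries three carbon groups: the anionic methylene C9, the carbon C2, and a hydroxyl-bearing carbon that is doubly bonded to C3. C2 holds an amino group and a terminal methylene. C3 ends in a protonated oxygen.
B: And the product?
A: `C=[C:2](N)/[C:3](O)=C(/O)[N:8]=[CH2:9]`. There C2 sits on C3, and N8 keeps only two carbon neighbours.
B: So the amino-substituted vinyl group migrates from nitrogen to carbon.
A: Yes. C3-C2 forms, C2-N8 breaks. In the drawing, C9-N8 rises to a double bond, the bond from C3 to its oxygen drops to a single bond, and the formal charges on C9 and on the oxygen of C3 are gone.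
B: Which atoms make up the reacting ring at the saddle point?
A: Four atoms: C2, N8, the hydroxyl-bearing carbon between N8 and C3, and C3 itself.
B: How high is the climb, and from where is it counted?
A: One convention to begin with: what follows is electronic energy at B3LYP-D3(BJ)/def2-SVP in the gas phase wherever nothing else is named, with each barrier counted from the minimum at the reactant end of the path. For the migration the calculation gives a 22.7 kcal/mol barrier in electronic energy above the minimum at the reactant end of the path at B3LYP-D3(BJ)/def2-SVP in the gas phase.
B: And the energy change across the step?
A: The calculation gives a reaction energy of -65.0 kcal/mol in electronic energy between the minima at the two ends of the path at B3LYP-D3(BJ)/def2-SVP in the gas phase.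
B: The saddle point and both minima were optimised there. What do single points at other levels give on those geometries? Take the same functional with its dispersion term removed.
A: That calculation gives a 22.3 kcal/mol barrier in electronic energy above the minimum at the reactant end of the path at B3LYP/def2-SVP//B3LYP-D3(BJ)/def2-SVP in the gas phase. As for the shift, going from B3LYP-D3(BJ)/def2-SVP to B3LYP/def2-SVP//B3LYP-D3(BJ)/def2-SVP, in electronic energy in the gas phase, moves the barrier, counted from the minimum at the reactant end of the path, by 0.4 kcal/mol, which counts as about the same.
B: Its reaction energy?
A: The calculation gives a reaction energy of -65.5 kcal/mol in electronic energy between the minima at the two ends of the path at B3LYP/def2-SVP//B3LYP-D3(BJ)/def2-SVP in the gas phase.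
B: Now another functional with the other basis set.
A: There the calculation gives a 23.2 kcal/mol barrier in electronic energy above the minimum at the reactant end of the path at M06-2X/def2-TZVP//B3LYP-D3(BJ)/def2-SVP in the gas phase, beside a reaction energy of -63.6 kcal/mol in electronic energy between the minima at the two ends of the path at M06-2X/def2-TZVP//B3LYP-D3(BJ)/def2-SVP in the gas phase. As for the shift, going from B3LYP-D3(BJ)/def2-SVP to M06-2X/def2-TZVP//B3LYP-D3(BJ)/def2-SVP, in electronic energy in the gas phase, moves the barrier, counted from the minimum at the reactant end of the path, by 0.5 kcal/mol, which counts as about the same.
B: And the third functional, in that same basis set?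
A: The calculation gives a 22.7 kcal/mol barrier in electronic energy above the minimum at the reactant end of the path at ωB97M-V/def2-TZVP//B3LYP-D3(BJ)/def2-SVP in the gas phase, beside a reaction energy of -63.6 kcal/mol in electronic energy between the minima at the two ends of the path at ωB97M-V/def2-TZVP//B3LYP-D3(BJ)/def2-SVP in the gas phase.
B: How much does that move the barrier against the geometry's own level?
A: By the calculation, going from B3LYP-D3(BJ)/def2-SVP to ωB97M-V/def2-TZVP//B3LYP-D3(BJ)/def2-SVP, in electronic energy in the gas phase, moves the barrier, counted from the minimum at the reactant end of the path, by 0.0 kcal/mol, which counts as about the same.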